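The forecaster had the two structures in front of it, together with the bonds that change, the level and the medium, and it had no number of the calculation. The step it looked at is `Br[c:2]1o[cH:9][cH:8][cH:1]1.CC(=O)OC[CH:5]=[O:3]>>CC(=O)OC[C@@H:5]1[C@:2]2(Br)O[C@@H:9]([CH:8]=[CH:1]2)[O:3]1`.

The step drawn here, read from left to right, is a hetero-Diels-Alder reaction of a diene with a heterodienophile.

Partner A is `Br[c:2]1[cH:1][cH:8][cH:9]o1`, which bears C1, C2, C8 and C9, and partner B is `CC(=O)OC[CH:5]=[O:3]`, which bears O3 and C5. The five-membered ring of partner A carries bromine on C2, and its oxygen links C2 to C9. In partner B, C5 is the aldehyde carbon, doubly bonded to O3, and it carries the methylene that holds the ester group. Two bonds form, C2-C5 and C9-O3. C5-O3, C2-C1 and C8-C9 drop to single bonds, and C1-C8 rises to a double bond. The old ring oxygen ends as a bridge between C2 and C9, and the path taken here is the exo one.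

What barrier would the structures alone suggest? The forecaster reasoned that the furan would be a reluctant diene, and it thought the stabilization of the ring would have to be spent. The forecaster argued that an aldehyde without a Lewis acid would be a weak dienophile. The bromine on C2 was thought to make the ring less nucleophilic. The ester was expected to stand too remote to activate the carbonyl. The forecaster inferred a barrier from these points.

What would the saddle point look like? The forecaster reasoned that C5 would be the electrophilic end and, probably mistakenly, that C2 would be the more nucleophilic terminus, which in this furan is more likely the unsubstituted C9. It concluded that C2-C5 would form ahead of C9-O3. The forecaster argued that a carbonyl oxygen would be a poor partner, and it expected C9-O3 to stay long at the saddle point. The forecaster concluded that an advanced C2-C5 bond and a largely disrupted ring would make the transition state late.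

How high is the climb? For what follows, unless something else is named, barriers are counted from the separated molecules and given in electronic energy with zero-point energy, in the gas phase, at ωB97M-V/def2-TZVP//B3LYP-D3(BJ)/def2-SVP. For the overall step the calculation gives a 2.2 kcal/mol reaction energy between the separate, relaxed molecules of the two sides, in electronic energy with zero-point energy at ωB97M-V/def2-TZVP//B3LYP-D3(BJ)/def2-SVP in the gas phase. A first figure for the saddle point is a barrier of 22.9 kcal/mol above the separated molecules, in electronic energy at B3LYP-D3(BJ)/def2-SVP in the gas phase. With the convention just named, the climb comes to a barrier of 26.4 kcal/mol above the separated molecules, in electronic energy with zero-point energy at ωB97M-V/def2-TZVP//B3LYP-D3(BJ)/def2-SVP in the gas phase. The blind forecast of 27.0 kcal/mol for the barrier in electronic energy with zero-point energy above the separated molecules at ωB97M-V/def2-TZVP//B3LYP-D3(BJ)/def2-SVP in the gas phase proved 0.6 kcal/mol too high, which counts as a hit.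

What do the two partners pay on the way to the saddle point? The electronic distortion energy of partner A at B3LYP-D3(BJ)/def2-SVP in the gas phase, 29.1 kcal/mol, is larger than that of partner B, 19.9 kcal/mol. Set beside these costs is an electronic interaction energy of -26.2 kcal/mol between the two distorted partners at the transition state at B3LYP-D3(BJ)/def2-SVP in the gas phase.

How long are the forming bonds at the saddle point? The optimised structure has C2-C5 measuring 1.95 Å at the transition state. The forecast of 2.05 Å for C2-C5 proved 0.10 Å too long, which counts as a hit. At the oxygen end the same structure has C9-O3 measuring 1.97 Å. The forecast of 2.45 Å for C9-O3 proved 0.48 Å too long. The path ends with C2-C5 measuring 1.57 Å at the product end of the path and C9-O3 measuring 1.44 Å.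

What motion carries the system across? The saddle point has a single imaginary frequency of 554i cm-1. Of the stretching of the two forming bonds in the imaginary mode, C2-C5 makes up 63%. Along the path the bonds change in one stage.

Charges are IAO charges and bond orders are Wiberg bond orders in the IAO basis, at B3LYP-D3(BJ)/def2-SVP. Between the partners, partner A has given up 0.25 e of charge at the transition state, and partner B has taken up 0.25 e of charge at the transition state.

Where do the bonds stand at the saddle point? The bond order of C9-O3 at the transition state, 0.38, is smaller than that of C2-C5, 0.54. C2-C5 stands at 58% of its change in bond order at the transition state, and C9-O3 stands at 42% of its change in bond order. Within the old furan frame the structure has a C1-C8 bond order of 1.62, a C2-C1 bond order of 1.19 and a C8-C9 bond order of 1.22. The old aldehyde double bond shows a C5-O3 bond order of 1.36. The two forming bonds have made 50% of their change in bond order on average. As for the look of the transition state, the blind forecast that the transition state would be late does not hold: the transition state is central.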